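`FC(F)(F)[C:9]1=[CH:5][CH:4]=[CH:7][C@H:8]1[SiH3:3]>>FC(F)(F)[C:9]1([SiH3:3])[CH:5]=[CH:4][CH:7]=[CH:8]1`

`CO[C:9]1=[CH:5][CH:4]=[CH:7][C@@H:8]1[SiH3:3]>>CO[C:9]1([SiH3:3])[CH:5]=[CH:4][CH:7]=[CH:8]1`

One class holds both reactions shown: taken from left to right as drawn, either one is a [1,5]-sigmatropic shift of a silyl group around a cyclopentadiene ring.

Both the trifluoromethyl member and the methoxy member are built on one frame: a ring of five carbons, C9, C5, C4, C7 and C8, carrying one silyl group through Si3. On the left-hand side of each reaction, C8 bears a hydrogen and the silyl group, and the ring has its double bonds at C9-C5 and C4-C7. On the right-hand side, the silyl group stands on C9, and C8 is a ring carbon with a hydrogen as its one substituent. The bond changes are alike in both members. Si3-C9 forms and Si3-C8 breaks. C8-C7 and C5-C4 each rise to a double bond, while C9-C5 and C4-C7 each drop to a single bond. One group is changed from member to member: the trifluoromethyl member has a trifluoromethyl group where the methoxy member has a methoxy group, joined to the ring through its oxygen. On the left-hand side that group sits on C9, an atom whose bonds change, next to C8, the carbon holding the silyl group. On the right-hand side it shares C9 with the silyl group.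

What is compared throughout is the electronic reaction energy in the gas phase; the four numbers rest on the structures optimised at B3LYP-D3(BJ)/def2-SVP; two reaction energies within 1.0 kcal/mol of each other are too close to call; otherwise the more negative one is named as the lower; a reaction energy is, for both members, the difference between the reactant and the product, each at its lowest located minimum, left-hand side subtracted from right-hand side.

At B3LYP-D3(BJ)/def2-SVP, 2.5 kcal/mol is computed as the reaction energy of the trifluoromethyl member, 14.8 kcal/mol as that of the methoxy member: the trifluoromethyl member is lower in reaction energy by 12.3 kcal/mol.

The reaction energies at ωB97M-V/def2-TZVP are 1.3 kcal/mol (the trifluoromethyl member) and 14.1 kcal/mol (the methoxy member), so that the trifluoromethyl member lies 12.8 kcal/mol lower.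

The methoxy member's reaction energy less the trifluoromethyl member's equals the energy of an exchange on paper, in which the methoxy member's reaction runs forwards and the trifluoromethyl member's backwards.

As the level changes, the trifluoromethyl member's reaction energy shifts by -1.2 kcal/mol, the methoxy member's by -0.7 kcal/mol; that takes the difference from +12.3 kcal/mol to +12.8 kcal/mol: a change of 0.5 kcal/mol.

In this class, where 132 pairs of 107 reactions are counted, the median shift of a reaction energy is 0.9 kcal/mol in size, the median change of a difference 0.9 kcal/mol; eight in ten differences change by 1.6 kcal/mol or less; ranking is possible at B3LYP-D3(BJ)/def2-SVP for 112 pairs: at ωB97M-V/def2-TZVP the ranking comes out the same in 106, opposite in none, too close to call in 6; this pair was itself counted.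

If a further pair from the class is to be judged, the difference at B3LYP-D3(BJ)/def2-SVP is kept as the estimate at ωB97M-V/def2-TZVP, with 1.6 kcal/mol either way covering eight cases out of ten; the ranking is kept in 106 of 112 ranked pairs; here the difference is no steadier than a single reaction energy, whose median shift is 0.9 kcal/mol against 0.9 kcal/mol; the counts compare one setting with the other and give no verdict on either level.

For this pair the rule is off by 0.5 kcal/mol, a miss within the 1.6 kcal/mol that covers eight pairs in ten; the trifluoromethyl member stays the lower member, at B3LYP-D3(BJ)/def2-SVP and at ωB97M-V/def2-TZVP.

How often such an estimate holds was counted on some computed cases of the class; for further cases it may hold less often.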